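The question is which bonds have to be made and broken in `C[C:2](C)=[C:6]=O.C[C:8]#[C:3]Br>>C[C:2]1(C)[C:6](=O)[C:3](Br)=[C:8]1C`, and what margin belongs on its barrier. The step drawn here, read from left to right, is a [2+2] cycloaddition of a ketene with an alkyne to a cyclobutenone. Two bonds have to be made, C2-C8 and C6-C3, and no bond has to break outright. One molecule is dimethylketene: C2 carries two methyl groups and is double-bonded to C6, which carries the oxygen. The other is a propyne with bromine on its end carbon: C3 carries the bromine, C8 carries a methyl group, and the two are triply bonded. C2-C6 drops to a single bond, and C3-C8 is drawn double in the product. The new bonds close a four-membered ring in which C6 is the carbonyl carbon, flanked by C2 and C3. No structure was relaxed in a solvent model: each such model acts on the gas-phase geometries as they are; the zero of every barrier is the separated molecules; the level is B3LYP-D3(BJ)/def2-SVP throughout, and the kind of energy is electronic. In the gas phase this step's barrier is 19.3 kcal/mol; in a conductor-like polarizable continuum model of toluene it is 18.1 kcal/mol, a shift of -1.2 kcal/mol with the change of medium. With 102 steps of this class counted, the shift of the barrier has -0.9 kcal/mol as its median and -1.5 kcal/mol to -0.2 kcal/mol as the span of eight in ten; this step belongs to those counted and lies within that span. For a further step that belongs to this class, the class's rule gives that step's barrier in the conductor-like model of toluene as the one in the gas phase less 0.9 kcal/mol; the margin on that is 0.7 kcal/mol, the span's greatest distance from the median; the margin tells how well the one medium's barrier can stand in for the other's, nothing on the continuum model's accuracy; more than half of the median shift is margin here (0.7 kcal/mol of 0.9 kcal/mol): the direction carries to a further step, the size much less so. Carried out on this step, the rule gives 19.3 kcal/mol less 0.9 kcal/mol, that is 18.4 kcal/mol; computed in the conductor-like model of toluene, the barrier is 18.1 kcal/mol, so that 0.3 kcal/mol lies between the two, inside the margin; with nothing taken off the gap would be 1.2 kcal/mol.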